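Start with what you can read off the drawing. Here is one ring, `CC[n:2]1[n:3][c:8](-c2ccccc2F)[o:5][c:9]1=O`, and here is the other, `CC[n:2]1[n:3][c:8](-c2ccc(C(C)=O)cc2)[o:5][c:9]1=O`. What sits on the reacting atoms? An ethyl group stands on N2, a carbonyl oxygen on C9 and an aryl group on C8. That aryl group is the one change: 2-fluorophenyl in one member, 4-acetylphenyl in the other. It stands directly on C8, an atom with a bond that breaks. The fluorine and the acetyl group stand out on the phenyl ring, away from the reacting atoms. Now the reaction as drawn: `CC[n:2]1[n:3][c:8](-c2ccccc2F)[o:5][c:9]1=O>>CC[N-:2][N+:3]#[C:8]c1ccccc1F.O=[C:9]=[O:5]`. C8-O5 breaks, N2-C9 breaks, and carbon dioxide leaves.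

What would you expect from the structures alone? The forecaster reasoned that a para acetyl group would pull electron density out of C8 through the ring and would stabilise the transition state. An ortho fluorine should act mainly by induction on the nearest ring carbon and should offer at best a mixed effect on the barrier. The forecaster expected the 4-acetylphenyl member to have the lower barrier. It reasoned that the substituent would stand one ring removed from the bonds that break, and it put a figure on the gap.

The setting, unless another is named: electronic energy, ωB97M-V/def2-TZVP//B3LYP-D3(BJ)/def2-SVP, the gas phase; a barrier is measured from the minimum at the reactant end of the path. On the direction of the effect, the blind forecast that the 4-acetylphenyl member would have the lower barrier does not hold: the barrier in electronic energy above the minimum at the reactant end of the path at ωB97M-V/def2-TZVP//B3LYP-D3(BJ)/def2-SVP in the gas phase for the 2-fluorophenyl member, 59.4 kcal/mol, is lower than that for the 4-acetylphenyl member, 61.0 kcal/mol. The blind forecast of 1.5 kcal/mol for the gap by which the 4-acetylphenyl member would lie below the other, both barriers taken in electronic energy above the minimum at the reactant end of the path at ωB97M-V/def2-TZVP//B3LYP-D3(BJ)/def2-SVP in the gas phase, came out 3.1 kcal/mol too large. How do the two members stand, then? The barrier in electronic energy above the minimum at the reactant end of the path at ωB97M-V/def2-TZVP//B3LYP-D3(BJ)/def2-SVP in the gas phase of the 2-fluorophenyl member lies 1.6 kcal/mol below that of the 4-acetylphenyl member.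

Now look at each transition state. The bond orders are of Wiberg's kind, in the IAO basis and the charges are IAO charges, at B3LYP-D3(BJ)/def2-SVP. You have two breaking bonds to ask about, C8-O5 on the atom that carries the aryl group and N2-C9 across the ring. At the transition state of the 2-fluorophenyl member, C8-O5 is further along than N2-C9. At the transition state of the 4-acetylphenyl member, C8-O5 is further along than N2-C9. Where on the path do these saddle points stand? The transition state is late in both members. And the distances and charges at the reacting atoms? The two members are about the same in the C8-O5 distance, the N2-C9 distance, the charge on C8, the charge on N2, the charge on C9 and the charge on O5, all at the transition state.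

Where does the step end? The reaction energy in electronic energy between the minima at the two ends of the path at ωB97M-V/def2-TZVP//B3LYP-D3(BJ)/def2-SVP in the gas phase for the 4-acetylphenyl member, 49.0 kcal/mol, is higher than that for the 2-fluorophenyl member, 47.2 kcal/mol.

One more pair of barriers for you to set beside the first. Here the calculation gives a barrier for the 2-fluorophenyl member of 53.1 kcal/mol in electronic energy above the minimum at the reactant end of the path at B3LYP-D3(BJ)/def2-SVP in the gas phase. Beside it stands a barrier for the 4-acetylphenyl member of 54.7 kcal/mol in electronic energy above the minimum at the reactant end of the path at B3LYP-D3(BJ)/def2-SVP in the gas phase.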